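Let us start with what stands on the board. The dipole is `COC(=O)[CH:1]=[N+:4]=[N-:7]`: C1 bears a hydrogen and the methyl ester group, and it is joined through N4 to the terminal nitrogen N7. Its partner is `[CH:3]#[C:5]C(F)(F)F`, in which C5 bears the trifluoromethyl group and C3 only a hydrogen. In the product `COC(=O)[C@@H:1]1[CH:3]=[C:5](C(F)(F)F)[N:7]=[N:4]1` a new bond C1-C3 forms and a new bond N7-C5 forms, the double bond C1-N4 drops to a single bond, and the triple bond C3-C5 drops to a double bond. So a five-membered ring closes.

What would we say with no computer at hand? The forecaster reasoned that the trifluoromethyl group makes the alkyne a very reactive partner, and it reasoned that the dipole is small and open to approach. The forecaster argued that withdrawing groups on both partners should leave the orbital match less good than it could be. For the energy of reaction the forecaster reasoned that two pi bonds are traded for two sigma bonds, so the step should release a great deal of energy. It thought that the non-aromatic ring would take back some of this gain.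

Now we need a convention: barriers are counted from the separated molecules; unless something else is named they are given in electronic energy, in the gas phase, at ωB97M-V/def2-TZVP//B3LYP-D3(BJ)/def2-SVP. On this footing the calculation finds a barrier in electronic energy above the separated molecules at ωB97M-V/def2-TZVP//B3LYP-D3(BJ)/def2-SVP in the gas phase that comes to 14.9 kcal/mol. The blind forecast of 13.0 kcal/mol for the barrier in electronic energy above the separated molecules at ωB97M-V/def2-TZVP//B3LYP-D3(BJ)/def2-SVP in the gas phase was 1.9 kcal/mol too low, which counts as a hit. As for the energy of the whole step, the blind forecast of -42.0 kcal/mol for the reaction energy in electronic energy between the separate, relaxed molecules of the two sides at ωB97M-V/def2-TZVP//B3LYP-D3(BJ)/def2-SVP in the gas phase was 9.5 kcal/mol too high.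

From where do we count? The two partners can meet in a complex on the way to the saddle point, and with that zero we get a barrier in electronic energy above the complex of the two partners at ωB97M-V/def2-TZVP//B3LYP-D3(BJ)/def2-SVP in the gas phase that comes to 20.1 kcal/mol. At the geometry's own level, counted from the complex of the two partners the barrier in electronic energy at B3LYP-D3(BJ)/def2-SVP in the gas phase is 7.3 kcal/mol higher than counted from the separated molecules. The depth of the complex is no sharp number here: in a double-zeta basis close partners borrow each other's basis functions, and that lowers both the complex and the transition state by a few kcal/mol against the separated molecules.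

Next we keep the geometries and change the level: with the saddle point and the minima on both sides kept as optimised at B3LYP-D3(BJ)/def2-SVP, the barrier in electronic energy above the separated molecules in the gas phase comes to 11.7 kcal/mol at B3LYP-D3(BJ)/def2-SVP, 14.2 kcal/mol at B3LYP-D3(BJ)/def2-TZVP, 13.3 kcal/mol at M06-2X/6-31G(d), 10.7 kcal/mol at PBE0-D3(BJ)/def2-SVP and 14.9 kcal/mol at ωB97M-V/def2-TZVP. For the triple-zeta step, set against B3LYP-D3(BJ)/def2-SVP, B3LYP-D3(BJ)/def2-TZVP//B3LYP-D3(BJ)/def2-SVP raises the barrier, counted from the separated molecules, by 2.5 kcal/mol, both in electronic energy in the gas phase. With the second functional on our board, set against B3LYP-D3(BJ)/def2-SVP, M06-2X/6-31G(d)//B3LYP-D3(BJ)/def2-SVP raises the barrier, counted from the separated molecules, by 1.6 kcal/mol, both in electronic energy in the gas phase. Finally, set against B3LYP-D3(BJ)/def2-SVP, PBE0-D3(BJ)/def2-SVP//B3LYP-D3(BJ)/def2-SVP moves the barrier, counted from the separated molecules, by 1.0 kcal/mol, which counts as about the same, both in electronic energy in the gas phase.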